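`c1coc(-[c:11]2[cH:6][cH:5][c:4]([O:8][CH2:1][CH:2]=[CH2:10])[cH:12][cH:9]2)n1`

Start with the left-hand structure, and look at what sits on the atoms that are about to react. Ring carbon C4 carries O8, and O8 carries the allyl chain: C1 is its methylene, C2 its middle carbon, and C2-C10 its double bond, with C10 at the end of the chain. C5 stands next to C4 and bears one hydrogen. From C5 the ring runs on through C6, C11, C9 and C12 back to C4, and C11 carries a five-membered ring with oxygen and nitrogen in it.

Here is the step as drawn: `c1coc(-[c:11]2[cH:6][cH:5][c:4]([O:8][CH2:1][CH:2]=[CH2:10])[cH:12][cH:9]2)n1>>c1coc([C:11]2=[CH:6][C@@H:5]([CH2:10][CH:2]=[CH2:1])[C:4](=[O:8])[CH:12]=[CH:9]2)n1`.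

What has changed from left to right? C5-C10 is a new bond, and O8-C1 is lost. C4-O8 rises to a double bond. In the chain, C2-C10 drops to a single bond and C1-C2 rises to a double bond. C5 now holds its hydrogen and the chain, which is attached through C10. In the ring, C5-C4 and C5-C6 drop to single bonds, while C6-C11 and C9-C12 rise to double bonds.

The step drawn here, read from left to right, is a Claisen-type [3,3]-sigmatropic rearrangement of an allyl vinyl or allyl aryl ether, sulfide or amine.

Here the saddle point is a chair: the six atoms of the ring in which the bonds form and break lie roughly as in the chair form of cyclohexane.

So how high is that saddle point? Does its height depend on where you start counting? Does it depend on the level of theory, or on a surrounding solvent?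

Now for the energies: what follows is electronic energy at ωB97M-V/def2-TZVP on geometries from B3LYP-D3(BJ)/def2-SVP in the gas phase, with each barrier counted from the reactant at its lowest located minimum, wherever nothing else is named. For the climb to the saddle point, the calculation gives a barrier that comes to 40.6 kcal/mol above the reactant at its lowest located minimum, in electronic energy at ωB97M-V/def2-TZVP//B3LYP-D3(BJ)/def2-SVP in the gas phase.

Where else can you start? The path has a minimum at its reactant end, and that is a starting point of its own. Counted from there, you have a barrier that comes to 40.0 kcal/mol above the minimum at the reactant end of the path, in electronic energy at ωB97M-V/def2-TZVP//B3LYP-D3(BJ)/def2-SVP in the gas phase.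

Next, keep the structures and change the method. Side by side, one set of structures, the saddle point and the minima on both sides as optimised at B3LYP-D3(BJ)/def2-SVP, gives a barrier in electronic energy above the reactant at its lowest located minimum in the gas phase of 34.6 kcal/mol at B3LYP-D3(BJ)/def2-SVP, 35.9 kcal/mol at B3LYP/6-31G(d), 41.9 kcal/mol at M06-2X/def2-TZVP, 36.0 kcal/mol at PBE0-D3(BJ)/def2-TZVP and 40.6 kcal/mol at ωB97M-V/def2-TZVP.

What does each change do to the barrier? In electronic energy in the gas phase, the change from B3LYP-D3(BJ)/def2-SVP to B3LYP/6-31G(d)//B3LYP-D3(BJ)/def2-SVP raises the barrier, counted from the reactant at its lowest located minimum, by 1.3 kcal/mol. Likewise, in electronic energy in the gas phase, the change from B3LYP-D3(BJ)/def2-SVP to PBE0-D3(BJ)/def2-TZVP//B3LYP-D3(BJ)/def2-SVP raises the barrier, counted from the reactant at its lowest located minimum, by 1.4 kcal/mol. And in electronic energy in the gas phase, the change from B3LYP-D3(BJ)/def2-SVP to M06-2X/def2-TZVP//B3LYP-D3(BJ)/def2-SVP raises the barrier, counted from the reactant at its lowest located minimum, by 7.3 kcal/mol.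

Last, place a continuum around the molecule. What becomes of the barrier? Going from the gas phase to a conductor-like polarizable continuum model of acetonitrile at B3LYP-D3(BJ)/def2-SVP, in electronic energy, lowers the barrier, counted from the reactant at its lowest located minimum, by 1.7 kcal/mol. With the second model of that solvent, going from the gas phase to the SMD (solvation model based on density) continuum model of acetonitrile at B3LYP-D3(BJ)/def2-SVP, in electronic energy, lowers the barrier, counted from the reactant at its lowest located minimum, by 1.1 kcal/mol. Now take the other solvent. Going from the gas phase to a conductor-like polarizable continuum model of toluene at B3LYP-D3(BJ)/def2-SVP, in electronic energy, moves the barrier, counted from the reactant at its lowest located minimum, by 0.9 kcal/mol: the two values count as about the same. And going from the gas phase to the SMD (solvation model based on density) continuum model of toluene at B3LYP-D3(BJ)/def2-SVP, in electronic energy, moves the barrier, counted from the reactant at its lowest located minimum, by 0.6 kcal/mol: the two values count as about the same.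

Where does the step lead? The step has a 12.7 kcal/mol reaction energy between the minima at the two ends of the path, in electronic energy at B3LYP-D3(BJ)/def2-SVP in the gas phase. It also has a 10.9 kcal/mol reaction energy between the minima at the two ends of the path, in electronic energy at ωB97M-V/def2-TZVP//B3LYP-D3(BJ)/def2-SVP in the gas phase.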